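The forecaster could see the structures, the bonds that change, the level and the medium, and it could see no number from the calculation. The reaction as drawn is `C[C:8](/[CH:7]=[N:5]/c1ccc([N+](=O)[O-])cc1)=[N+:9]=[N-:2]>>C[c:8]1[cH:7][n:5](-c2ccc([N+](=O)[O-])cc2)[n:2][n:9]1`. As drawn, from left to right, this step is a ring closure of an alpha-diazoimine to a 1,2,3-triazole. The product carries a five-membered ring. In the open form, a chain of five atoms runs N2, N9, C8, C7, N5. N2 is the terminal nitrogen of the diazo group and N9 joins that group to C8. C8 also carries the methyl group. C7 is tied to N5 by the imine double bond, and N5 carries the para-nitrophenyl group. One new bond appears, N5-N2, and it joins the two ends of the chain.

The forecaster reasoned that one bond would form and none would break. It thought the cost of the step would lie in reorganizing the pi system. It pictured the chain bending into a ring as the lone pair on N5 turned toward N2. It reasoned that a closure ending in an aromatic ring should be easy, since the stabilization of that ring would already be building at the transition state. The methyl group on C8 should matter little. The forecaster thought the para-nitrophenyl group would make N5 a somewhat poorer partner for N2 and would add slightly to the barrier. The forecaster concluded that the barrier should sit near the middle of the usual range for such closures. For the N5-N2 distance at the transition state it expected a long contact, because little sigma bonding should be present by then. It judged that the transition state would be central in character, with partial bonding and partial delocalization.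

Now the saddle point itself. The calculation locates it with a single imaginary frequency of 164i cm-1. The forming bond stands at N5-N2 at 2.27 Å at the transition state. The forecast of 2.05 Å for N5-N2 is 0.22 Å shorter than the calculated value. The closed ring then has N5-N2 at 1.36 Å at the product end of the path.

On to the energies. Unless something else is named, an energy here is an electronic energy at ωB97X-D/def2-TZVP on geometries from B3LYP-D3(BJ)/def2-SVP in the gas phase, and a barrier is counted from the minimum at the reactant end of the path. For the whole step the calculation gives a reaction energy of -22.4 kcal/mol in electronic energy between the minima at the two ends of the path at ωB97X-D/def2-TZVP//B3LYP-D3(BJ)/def2-SVP in the gas phase. The climb to the saddle point comes out as a barrier of 9.8 kcal/mol in electronic energy above the minimum at the reactant end of the path at ωB97X-D/def2-TZVP//B3LYP-D3(BJ)/def2-SVP in the gas phase. The blind forecast of 17.0 kcal/mol for the barrier in electronic energy above the minimum at the reactant end of the path at ωB97X-D/def2-TZVP//B3LYP-D3(BJ)/def2-SVP in the gas phase lies 7.2 kcal/mol over the calculated value.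

Next, the bonds at the saddle point. Bond orders are Wiberg bond orders in the IAO basis and charges are IAO charges, at B3LYP-D3(BJ)/def2-SVP. The new link shows a bond order of 0.30 for N5-N2 at the transition state. N5-N2 has made 20% of its change in bond order. Along the old chain the optimised structure has a bond order of 2.24 for N9-N2, a bond order of 1.59 for N5-C7 and a bond order of 1.26 for C7-C8. That leaves the character of the saddle point. The blind forecast that the transition state would be central does not hold: this is an early transition state.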